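A: Start from the drawing, `C#[C:8][C:7](=C)[N:3]=[CH2:1]`. C7 is the hub: it carries a terminal methylene group by a double bond, the ethynyl group through C8, and the imine nitrogen N3. N3 is doubly bonded to C1, a methylene end, and H1 is one of the hydrogens on C1.

B: And the products?

A: Two fragments, `C=[C:7]=[N+:3]=[CH-:1]` and `C#[CH:8]`. The cumulated fragment is drawn with a positive formal charge on N3 and a negative one on C1. The other fragment is the ethynyl group with H1 attached.

B: Then the bookkeeping is quick. C8-H1 forms, C1-H1 breaks, C7-C8 breaks.

A: Yes, and the reacting atoms C1, N3, C7, C8 and H1 make a ring of five atoms at the transition state.

B: What would one say from the structures alone?

A: A forecaster tried it blind. The forecaster reasoned that the charged cumulene is a poor product and that the carbon-carbon bond to be cut is a strong one. It reasoned that the transition state should therefore lie late. On the sequence, the forecaster thought that the hydrogen on C1 has to be set free before C8 can take it, so the old bond to H1 was expected to give way before the new one grows. The forecaster still pictured one saddle with all three changes in one continuous motion. The barrier was expected to be very high.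

B: Fine. Give me the conventions, then walk the path.

A: On energies, what follows is electronic energy at B3LYP-D3(BJ)/def2-SVP in the gas phase wherever nothing else is named, with each barrier counted from the minimum at the reactant end of the path. On bonding, the bond orders are of Wiberg's kind, in the IAO basis and the charges are IAO charges.

B: Where does H1 stand at the start of the stretch, relative to C1 and C8?

A: The calculation gives a clear position for it: 1% into the stretch of the path in which the bonds change, the electronic energy at B3LYP-D3(BJ)/def2-SVP in the gas phase stands at 18.9 kcal/mol above the minimum at the reactant end of the path; C8-H1 is 1.94 Å long (bond order 0.05), C1-H1 is 1.12 Å long (0.89), C7-C8 is 1.52 Å long (1.01).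

B: Now the top of the profile. I want to see the same three bonds there, the carbon-carbon one above all.

A: In the calculation, 71% into that stretch the energy stands at 75.8 kcal/mol; C8-H1 is 1.12 Å long (bond order 0.82), C1-H1 is 1.99 Å long (0.12), C7-C8 is 2.10 Å long (0.30).

B: Is that point the saddle itself?

A: It is: the transition state comes at 71% of the stretch of the path in which the bonds change. On the position, the blind forecast that the transition state would be late holds: judged by how far the bond changes have come, the transition state is late.

B: And the two bonds to H1, which goes when?

A: The calculation locates both: C1-H1 is half changed at 21% of the stretch of the path in which the bonds change, and C8-H1 is half changed at 21% of that stretch. On the sequence, the blind forecast that C1-H1 would change before C8-H1 along the path does not hold: along the path C1-H1 and C8-H1 change together.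

B: What of the bond to the ethynyl group?

A: According to the calculation, C7-C8 is half changed at 53% of the stretch of the path in which the bonds change, and along the path C7-C8 lags behind C1-H1.

B: With the hydrogen and the carbon-carbon bond placed like that, how many stages does the path have?

A: On the shape of the path, the blind forecast that the path would run in one stage holds: the path runs in one stage.

B: Then the height.

A: For the path itself the calculation gives a 75.8 kcal/mol barrier in electronic energy above the minimum at the reactant end of the path at B3LYP-D3(BJ)/def2-SVP in the gas phase. On the same geometries the second method gives an 82.9 kcal/mol barrier in electronic energy above the minimum at the reactant end of the path at ωB97M-V/def2-TZVP//B3LYP-D3(BJ)/def2-SVP in the gas phase.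

B: And against the blind estimate?

A: On the height, the blind forecast of 72.0 kcal/mol for the barrier in electronic energy above the minimum at the reactant end of the path at B3LYP-D3(BJ)/def2-SVP in the gas phase came out 3.8 kcal/mol too low.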